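The bonds to be made and broken are named by the labels of `c1cc([C:7]2=[CH:1][CH2:9]O[CH2:4]2)ccn1>>c1cc(-[c:7]2[cH:1][cH:9]o[cH:4]2)ccn1.[H][H]`: H4-H9 forms, H4-C4 breaks and C9-H9 breaks. C4-C7 rises to a double bond, C1-C9 rises to a double bond and C7-C1 drops to a single bond. All six changes belong to the same step.

Where do these bonds sit in the reactant? The reactant `[CH:1]1=[C:7](c2ccncc2)[CH2:4]O[CH2:9]1` is a five-membered ring of four carbons and one oxygen. The oxygen is bonded to C4 and to C9, and each of these two carbons carries two hydrogens as drawn: H4 is one of those on C4, H9 one of those on C9. C7 and C1 share the one double bond of the ring. C4 is bonded to C7, C9 is bonded to C1, and C1 carries one hydrogen. C7 carries a six-membered ring with one nitrogen, joined through the carbon opposite that nitrogen.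

Which atoms give up hydrogen? The two carbons next to the oxygen do: C4 gives up H4 and C9 gives up H9. Each of these carbons keeps its other hydrogen. H4 and H9 leave as one molecule, `[H][H]`.

What is left of the ring? The product `c1cc(-[c:7]2[cH:1][cH:9]o[cH:4]2)ccn1` keeps all five ring atoms, and each ring carbon now bears one substituent outside the ring: a hydrogen on C1, C4 and C9, the six-membered ring on C7. As drawn, the ring holds two double bonds, C4-C7 and C1-C9, with C7-C1 between them as a single bond. The six-membered ring stands on C7 on both sides of the arrow, and none of the changes touches it.

What does it cost to reach the saddle point between these structures?

No structure was relaxed in a solvent: each number there rests on single points at the gas-phase geometries and is set against the gas phase; energies are electronic, at B3LYP-D3(BJ)/def2-SVP, the barrier counted from the minimum at the reactant end of the path; 0.5 kcal/mol or less counts as about the same. In the calculation the step has a barrier of 51.2 kcal/mol in the gas phase.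

Acetonitrile raises the barrier by 0.4 kcal/mol in the conductor-like model and raises it by 0.4 kcal/mol in SMD: both count as about the same as in the gas phase. Toluene raises the barrier by 0.2 kcal/mol in the conductor-like model and raises it by 0.4 kcal/mol in SMD: both count as about the same as in the gas phase. Between the two solvents in the conductor-like model the barrier differs by 0.2 kcal/mol, which counts as about the same.

Charges are IAO charges. The named atoms are the ring carbons C1, C4, C7 and C9 and the hydrogens H4 and H9, and the bonds that change at them are H4-H9, H4-C4, C9-H9, C4-C7, C1-C9 and C7-C1. Signs aside, the named atoms bear 0.24 e less charge at the transition state than at the reactant end of the path. Take 100 steps computed alike whose named atoms bear over 0.10 e less charge, signs aside, at the transition state: acetonitrile in the conductor-like model lowers the barrier in 31 of them, leaves it about the same in 36 and raises it in 33; this step is among the 36 with about the same barrier; in SMD acetonitrile leaves this step's barrier about the same.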